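`COC(=O)[c:3]1[n:7][n:1][cH:5][n:10][n:2]1.CS[C:9]#[C:11]C`

Two bonds have to be made, C3-C9 and C5-C11, in `COC(=O)[c:3]1[n:7][n:1][cH:5][n:10][n:2]1.CS[C:9]#[C:11]C>>COC(=O)[C@:3]12[N:7]=[N:1][C@H:5]([N:10]=[N:2]1)[C:11](C)=[C:9]2SC`. None of the drawn bonds has to be broken outright. The step drawn here, read from left to right, is a Diels-Alder reaction of an azine with an alkyne.

What does each molecule bring? The azine is a six-membered ring of four nitrogen atoms and two carbon atoms, read round as C3, N7, N1, C5, N10, N2. Its nitrogen atoms stand in two bonded pairs, N7 with N1 and N2 with N10, and its two carbon atoms lie opposite each other. The alkyne holds its triple bond between C9 and C11.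

What sits at the reacting atoms? C3 carries a methyl ester group, attached through the carbonyl carbon, and C5 carries a hydrogen. C9 carries a methylthio group, attached through sulfur, and C11 carries a methyl group. The ester-bearing carbon of the ring is joined to the sulfur-bearing carbon of the alkyne, and the hydrogen-bearing carbon to the methyl-bearing one.

How do the drawn bonds between these atoms change? In the ring, C3-N2, C3-N7, N1-C5 and N10-C5 each drops to a single bond, while N7-N1 and N2-N10 each rises to a double bond. C9-C11 drops to a double bond.

What does the product look like? It is a bicycle with C3 and C5 as bridgeheads, linked by three bridges of two atoms each: N7 and N1, N2 and N10, C9 and C11. Any two of these bridges, with the bridgeheads, make a six-membered ring.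

Every barrier is taken from the separated molecules; the geometries are those optimised in the gas phase, and a solvent model enters by single-point energies on them; the level is B3LYP-D3(BJ)/def2-SVP throughout, and the kind of energy is electronic. For this step the calculation gives a barrier of 7.6 kcal/mol in a conductor-like polarizable continuum model of acetonitrile and of 10.0 kcal/mol in the SMD (solvation model based on density) continuum model of acetonitrile, a shift of +2.4 kcal/mol with the change of model. Among the steps counted for the class, 57 in all, the barrier shifts by a median of +2.0 kcal/mol, in eight of ten steps by +1.4 kcal/mol to +2.5 kcal/mol; this step is one of the counted; it lies within that span. Where a further step of this class comes in, the barrier in the SMD model of acetonitrile is estimated as the one in the conductor-like model of acetonitrile plus 2.0 kcal/mol; that estimate has a margin of 0.6 kcal/mol, the span's greatest distance from the median; that margin is on the change of model alone. Worked through for this step, 7.6 kcal/mol plus 2.0 kcal/mol equals 9.6 kcal/mol, while the SMD model of acetonitrile gives 10.0 kcal/mol, a distance of 0.4 kcal/mol, inside the margin; had nothing been added, 2.4 kcal/mol would lie between the two. On the same geometries the more reliable ωB97M-V/def2-TZVP puts this step's gas-phase barrier 7.1 kcal/mol higher than B3LYP-D3(BJ)/def2-SVP does.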